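`F[C:3]1=[CH:6][CH2:4][CH:2]=[CH:7][CH2:10]1>>F[c:3]1[cH:6][cH:4][cH:2][cH:7][cH:10]1.[H][H]`

`Fc1cc(F)cc([C:3]2=[CH:6][CH2:4][CH:2]=[CH:7][CH2:10]2)c1>>Fc1cc(F)cc(-[c:3]2[cH:6][cH:4][cH:2][cH:7][cH:10]2)c1.[H][H]`

The two reactions shown share their class: either one, taken from left to right as drawn, is a loss of dihydrogen from a cyclohexa-1,4-diene to an arene.

The single change between the two structures is the group on C3: a fluorine atom in the fluoro member, a 3,5-difluorophenyl ring in the 3,5-difluorophenyl member. On the left-hand side of each reaction stands one molecule, a six-membered ring in which C4 and C10 each carry two hydrogens. H4 is one of the pair on C4, H10 one of the pair on C10. On the right-hand side stand two molecules: the arene, which keeps the group on C3, and dihydrogen. In both reactions H4-H10 is the new bond, and H4-C4 and C10-H10 are lost. The ring bonds differ between the two sides as well. C6-C3 and C7-C2 are drawn double on the left-hand side, and C4-C6, C4-C2, C3-C10 and C10-C7 are drawn single there; on the right-hand side each of them is a bond of the arene ring. On the left-hand side the group stands on C3, next to C10 and two bonds from C4 by way of C6. On the right-hand side it stands on C3 of the arene, with the same two atoms at the same distances.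

Only the level changes; the reaction energies stay electronic and in the gas phase; lower means more negative or less positive, and a lower member is named only where the two differ by more than 1.0 kcal/mol; the same structures, those optimised at B3LYP-D3(BJ)/def2-SVP, are used at both levels; a reaction energy is, for both members, the difference between the separate, relaxed molecules of the two sides, left-hand side subtracted from right-hand side.

At M06-2X/def2-TZVP, 1.1 kcal/mol is computed as the reaction energy of the fluoro member, -0.5 kcal/mol as that of the 3,5-difluorophenyl member; the 3,5-difluorophenyl member's reaction energy is the lower of the two, by 1.6 kcal/mol.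

The reaction energies at ωB97M-V/def2-TZVP are 2.4 kcal/mol (the fluoro member) and 0.8 kcal/mol (the 3,5-difluorophenyl member); the two differ by 1.6 kcal/mol, with the 3,5-difluorophenyl member the lower.

On paper, the 3,5-difluorophenyl member's reaction forwards and the fluoro member's backwards add up to an exchange, whose energy is the 3,5-difluorophenyl member's reaction energy less the fluoro member's.

From M06-2X/def2-TZVP to ωB97M-V/def2-TZVP, +1.3 kcal/mol is the shift of the fluoro member's reaction energy and +1.3 kcal/mol that of the 3,5-difluorophenyl member's; the difference is -1.6 kcal/mol both times: unchanged to the tenth.

For this class the count runs over 107 pairs, which draw on 71 reactions: a reaction energy shifts by 1.5 kcal/mol in the median, a difference by 0.1 kcal/mol (sizes only); eight in ten differences change by 0.2 kcal/mol at most; ranking is possible at M06-2X/def2-TZVP for 45 pairs: at ωB97M-V/def2-TZVP the ranking comes out the same in 43, opposite in none, too close to call in 2; that count includes this pair.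

For one more pair from the class, no correction is applied: the difference at M06-2X/def2-TZVP is taken over at ωB97M-V/def2-TZVP, and eight times out of ten that misses by 0.2 kcal/mol or less; of the 45 ranked pairs the ranking survives in 43; the 0.1 kcal/mol of a difference compares with 1.5 kcal/mol for a reaction energy on its own: at least double; whether either level is right in itself, these counts do not say.

In this pair the difference is the same to the tenth at both settings, within the rule's 0.2 kcal/mol; and the 3,5-difluorophenyl member keeps the lower reaction energy from M06-2X/def2-TZVP to ωB97M-V/def2-TZVP.

How often such an estimate holds was counted on some computed cases of the class; for further cases it may hold less often.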